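The step reads `[Pd+:4](<-[OH:2][B-:3]([c:6]1sccc1)(O)O)(<-[P:5](C1CCCCC1)(C1CCCCC1)C1CCCCC1)[c:1]1nc(nc2n(-c3cc(ccc3)N(C)C)c(=O)[nH]c21)C>>[Pd:4]([c:6]1sccc1)(<-[OH:2][B:3](O)O)(<-[P:5](C1CCCCC1)(C1CCCCC1)C1CCCCC1)[c:1]1c2c(n(-c3cc(ccc3)N(C)C)c(=O)[nH]2)nc(n1)C`. Start at the dimethylamino group. It sits meta on a phenyl ring, and that ring hangs from a nitrogen of a fused bicycle, a pyrimidine ring joined to a cyclic urea whose other nitrogen bears hydrogen. A methyl group sits between the pyrimidine nitrogens, and the ring carbon C1 bonds to Pd4, the cationic metal. Pd4 also receives both electrons from P5 and from O2. P5 belongs to tricyclohexylphosphine. O2 is a hydroxyl oxygen on anionic B3, which carries two further hydroxyl groups and the thienyl ring through C6, the ring carbon beside sulfur. The drawing leaves it out, but C6 bridges B3 and Pd4 from the start. What happens here is an aryl transfer from boron to palladium (a transmetalation). C6 leaves B3 for Pd4. OrbMol v2 (a neural network potential) provided the geometries and energies.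

The forecaster read the start as a zwitterion, a cationic palladium center holding a tetrahedral trihydroxyborate through O2, with the thienyl ipso carbon C6 already leaning into the vacant site opposite the phosphine. With the ring through Pd4, O2, B3 and C6 already in place, the forecaster saw little reorganisation ahead. C6, the electron-rich alpha carbon of a thiophene on an anionic borate, was taken to pass readily to the electrophilic metal, though the phosphine opposite was thought to resist this somewhat and keep the new bond from being short early on. The forecaster therefore settled on a modest barrier, spent mainly on stretching C6-B3 while boron began to planarise, and placed the saddle fairly early to central. Once the carbon had moved, the charges were to cancel and leave neutral boric acid, held weakly through O2 opposite the heteroaryl C1, probably with some hydrogen-bond help. Collapse of the charge separation in the gas phase and a strong metal–carbon bond were judged to release much energy, partly offset by the weak oxygen donor and the lost boron–carbon bonding, and a steep downhill step was the forecaster's call.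

This is one step of the cycle, from a complex taken as already formed. Pd4-C6 passes from 2.29 Å through 2.11 Å in the transition structure to 2.04 Å. C6-B3 goes from 1.67 Å before the step to 2.03 Å at the saddle. At the transition state the four atoms on Pd4 pair off, C6 across from P5 and O2 across from C1. At the transition state the angle C1-Pd4-O2 comes to 166°; it is 169° before the step and 172° after the step. At the saddle point Pd4-P5 stands at 2.33 Å; it is 2.27 Å before the step and 2.38 Å after the step. Before the step Pd4-C1 is 1.96 Å, at the transition state 1.96 Å, after the step 1.95 Å. The potential aims to copy ωB97M-V/def2-TZVPD. Boron gives the next readings. Before the step B3-O2 is 1.54 Å, at the saddle point 1.48 Å, after the step 1.40 Å. At the transition state the total of the angles between the oxygens at B3 comes to 345°; it is 330° before the step and 360° after the step. The verdicts on geometry come now. The guess of 2.20 Å for the forming bond at the saddle point ended up 0.09 Å too long, and for the breaking bond at the saddle point the guess stood at 1.85 Å, 0.18 Å too short. Numbers mean gas-phase electronic energy, measured from the starting minimum. The step passes through a saddle point 7.8 kcal/mol above the start. The barrier belongs to a single initial conformer. The guess for the barrier, 7.0 kcal/mol, came out 0.8 kcal/mol too low. The end lies 7.2 kcal/mol below the start, and the profile gives 15.0 kcal/mol for the reverse step. The guess for the end minus the start, -20.0 kcal/mol, proved 12.8 kcal/mol too low.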